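Notes to self. The propyl member is `CCC[C:10]1=[C:4](C#N)[C:6](=[O:1])[C:7](=[O:3])[O:9]1>>CCC[C:10]([C:4](C#N)=[C:6]=[O:1])=[O:9].[C-:7]#[O+:3]`, and the phenyl member is `N#C[C:4]1=[C:10](c2ccccc2)[O:9][C:7](=[O:3])[C:6]1=[O:1]>>N#C[C:4]([C:10](c1ccccc1)=[O:9])=[C:6]=[O:1].[C-:7]#[O+:3]`.

One class holds both reactions shown: taken from left to right as drawn, either one is a loss of carbon monoxide from a furan-2,3-dione to an alpha-oxoketene.

Same in both, left-hand side: one molecule, a five-membered ring of O9, C7, C6, C4 and C10. C7 carries O3 and C6 carries O1, each as a carbonyl oxygen, C4 carries the cyano group, and C4-C10 is the double bond of the ring. Same in both, right-hand side: two separate molecules, the open-chain alpha-oxoketene and carbon monoxide. The carbon monoxide is C7 and O3, drawn with a negative charge on C7 and a positive one on O3. In the alpha-oxoketene, the ketene unit runs from C4 through C6 to O1, and C10 is a ketone carbon bearing O9.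

Gone in both members: O9-C7 breaks and C7-C6 breaks. The ring is absent on the right-hand side. No new pair of atoms is bonded there; the other changes are in bond order. O9-C10 rises to a double bond, C4-C6 rises to a double bond, C4-C10 drops to a single bond, and C7-O3 is drawn triple on the right-hand side.

The one changed group is the substituent on C10: propyl in the propyl member, phenyl in the phenyl member. On each side it sits on C10, an atom whose bonds change, as O9-C10 and C4-C10 both end there. C10 is an end of neither broken bond; it stands next to O9, one end of O9-C7.

For both members the reaction energy is taken between the separate, relaxed molecules of the two sides, right-hand side less left-hand side; the same structures, those optimised in the gas phase, are used in both media; only the medium changes; the reaction energies stay electronic and at B3LYP-D3(BJ)/def2-SVP; lower means further towards the negative; at 1.0 kcal/mol or less apart, two reaction energies are too close to call. Taken in the gas phase, the reaction energy is 23.2 kcal/mol in the propyl member's case and 27.2 kcal/mol in the phenyl member's: the propyl member is lower in reaction energy by 4.0 kcal/mol. For the reaction energy in a conductor-like polarizable continuum model of acetonitrile the calculation returns 25.8 kcal/mol for the propyl member and 29.4 kcal/mol for the phenyl member; the difference comes to 3.6 kcal/mol, and the lower value belongs to the propyl member. On paper, the phenyl member's reaction forwards and the propyl member's backwards add up to an exchange, whose energy is the phenyl member's reaction energy less the propyl member's. Putting the conductor-like model of acetonitrile in place of the gas phase shifts the propyl member's reaction energy by +2.6 kcal/mol and the phenyl member's by +2.2 kcal/mol: the difference goes from +4.0 kcal/mol to +3.6 kcal/mol, a change of 0.4 kcal/mol. In this class, where 387 pairs of 281 reactions are counted, by size, reaction energies shift by 1.8 kcal/mol in the median and differences change by 0.4 kcal/mol; eight in ten differences change by no more than 1.0 kcal/mol; ranking is possible in the gas phase for 227 pairs: in the conductor-like model of acetonitrile the ranking comes out the same in 215, opposite in 1, too close to call in 11; the pairs counted for the class include this pair. For a pair of the class that was not counted, the difference in the gas phase serves as the estimate in the conductor-like model of acetonitrile, to within 1.0 kcal/mol eight times out of ten; the lower member stays the lower in 215 of 227 pairs that can be ranked; for a single reaction energy the median shift is 1.8 kcal/mol: at least twice a difference's 0.4 kcal/mol; the 1.0 kcal/mol reflects how the differences scatter, not how accurate the continuum model is. Held against that rule, this pair's difference changes by 0.4 kcal/mol, within the rule's 1.0 kcal/mol; the propyl member stays the lower member, in the gas phase and in the conductor-like model of acetonitrile.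

How often such an estimate holds was counted on some computed cases of the class; for further cases it may hold less often.

The gas-phase reaction energies are better taken from ωB97M-V/def2-TZVP, which on the same geometries gives +15.4 kcal/mol for the propyl member and +17.5 kcal/mol for the phenyl member.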